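The path starts at its reactant end, where every bond still stands as drawn: `O=[C:7]1[O:2][C@@H:8]2[CH:3]=[CH:10][C@@:9]1(F)[CH:1]=[C:11]2c1ccco1>>O=[C:7]=[O:2].F[c:9]1[cH:10][cH:3][cH:8][c:11](-c2ccco2)[cH:1]1`. The step drawn here, read from left to right, is a retro-Diels-Alder loss of carbon dioxide from the bicyclic adduct of a 2-pyrone and an alkyne.

The reactant, `O=[C:7]1[O:2][C@@H:8]2[CH:3]=[CH:10][C@@:9]1(F)[CH:1]=[C:11]2c1ccco1`, has two bridgehead carbons, C8 and C9, joined by three bridges. One bridge is the ester link through O2 and C7, with the carbonyl oxygen on C7. The second bridge is the pair C3 and C10, joined by a double bond, and the third is the pair C1 and C11, also joined by a double bond. Any two bridges close a six-membered ring with the bridgeheads, which gives three such rings in the drawing.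

The reacting atoms carry the following groups. C9 bears a fluorine atom and no hydrogen, and its other neighbours are C7, C10 and C1. C8 bears one hydrogen, and its other neighbours are O2, C3 and C11. C11, a neighbour of C8, bears a furan ring, attached through the furan carbon that is bonded to the furan oxygen. C1 lies between C9 and C11 and bears a hydrogen. C3 and C10 bear one hydrogen each. The furan ring has no labelled atom and is drawn alike on both sides of the reaction. Both bridgeheads are drawn as stereocentres, and neither product has a stereocentre.

Two bonds break: the carbon-carbon bond C9-C7 and the carbon-oxygen bond C8-O2. With both gone, the bridge of O2 and C7 is free of the carbocycle. C7 leaves with O2 and the carbonyl oxygen as carbon dioxide, `O=[C:7]=[O:2]`, and O2-C7 rises to a double bond.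

The ring of C8, C3, C10, C9, C1 and C11 stays behind. In the reactant C10-C3 and C1-C11 are its drawn double bonds, and C9-C10, C9-C1, C3-C8 and C8-C11 are drawn single. In the product `F[c:9]1[cH:10][cH:3][cH:8][c:11](-c2ccco2)[cH:1]1` the same six atoms make up a benzene ring. The fluorine atom stands on C9 and the furan ring on C11, with C1 between them, and C8 keeps its hydrogen.

A bond's progress is the share made of its change in Wiberg bond order from end to end of the path; the energies, electronic, in the gas phase, at B3LYP-D3(BJ)/def2-SVP, count from the minimum at the reactant end of the path. 14.5 kcal/mol up to the saddle point, -56.5 kcal/mol from end to end of the path. At the saddle point C9-C7 measures 1.79 Å (bond order 0.59) and C8-O2 measures 1.89 Å (bond order 0.48). The 372 steps of its class, computed alike, have a median of 39% for how far the two breaking bonds have come at the saddle point, and eight of ten lie between 36% and 41%; here it is 39% on the mean: this step lies inside that span. Of these steps the half with a reaction energy of -53.4 kcal/mol or under has its saddle points at a median of 39%, the other half at 39%: within a point of each other: in this class the two halves do not part; this step is of the more downhill half. Three classes computed alike, in the order of their median reaction energies, each with that median and with the median of how far the bonds have come at its saddle points: this step's own class, 372 steps: -53.4 kcal/mol, 39%; 1,493 steps of the kind a 1,3-dipolar cycloaddition of a nitrile oxide to an alkene: -34.6 kcal/mol, 26%; 125 steps of the kind a retro-Diels-Alder loss of an alkene from a bicyclooctadiene to an arene: -4.9 kcal/mol, 51%. Over the steps of this step's class the bond in C9-C7's place is the further along at the saddle point in 0 of every 100, the one in C8-O2's place in 83; in 17 the two are level or no call can be made; for this step no call can be made. Within 3 points of the median of this step's class: there lie eight of ten or more of its steps, and so much a next step of the class has to allow for. At the more reliable ωB97M-V/def2-TZVP the median reaction energy for the 1,3-dipolar cycloaddition of a nitrile oxide to an alkene would be about -45 kcal/mol in place of -34.6 kcal/mol.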